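`C[C:8]1=[C:3](c2ccco2)[CH2:7][C:2](=[O:1])[CH2:4]1`

Take C7-C2 and C4-C2 in `C[C:8]1=[C:3](c2ccco2)[CH2:7][C:2](=[O:1])[CH2:4]1>>C[C:8]([C:3](c1ccco1)=[CH2:7])=[CH2:4].[C-:2]#[O+:1]`: these two bonds have to break. The step drawn here, read from left to right, is a cheletropic loss of carbon monoxide from a cyclic ketone to a diene.

What are you looking at on the left? The reactant `C[C:8]1=[C:3](c2ccco2)[CH2:7][C:2](=[O:1])[CH2:4]1` is a five-membered ring, and all five ring atoms are carbon: C2, C7, C3, C8 and C4. C2 is the carbonyl carbon, with its double bond to O1. Its two ring neighbours are the methylene carbons C7 and C4, and each of these carries two hydrogens. C7 has C3 as its other ring neighbour, C4 has C8, and C3 and C8 are joined to each other by the double bond of the ring.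

What sits at the reacting atoms? C8 bears a methyl group. C3 bears a furan ring, attached through the furan carbon next to the furan oxygen. C2 bears no hydrogen, and its only partners are O1, C7 and C4. You will find no changing bond in the methyl group or inside the furan ring.

So what is new on the right? The five-membered carbon ring is gone, and two separate molecules stand in its place. C7-C3 rises to a double bond, C8-C4 rises to a double bond, and C3-C8 drops to a single bond. This gives the open-chain diene `[CH2:4]=[C:8](C)[C:3](=[CH2:7])c1ccco1`, in which C7 and C4 are now methylene ends and the methyl group and the furan ring stand on the two inner carbons. C2-O1 rises to a triple bond, and C2 and O1 now form carbon monoxide, `[C-:2]#[O+:1]`, drawn with a formal negative charge on C2 and a formal positive charge on O1.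

Both barriers count from the reactant at its lowest located minimum, at B3LYP-D3(BJ)/def2-SVP, with geometries and harmonic frequencies of that level, as an ideal gas at 298.15 K and 1 atm; in this class one molecule passes through the saddle point. From electronic to Gibbs free energy a barrier adds three changes: zero-point energy, thermal enthalpy, and entropy times minus the temperature. The barrier goes from 58.1 kcal/mol in electronic energy to 55.5 kcal/mol in free energy: by -2.6 kcal/mol. The entropy term alone comes to -0.5 kcal/mol: a single molecule keeps its translation and nearly all its rotation on the way to the saddle point. Over 383 counted reactions of the class: a median of -3.0 kcal/mol, -3.6 kcal/mol to -2.4 kcal/mol for four in five; here it lies inside that range. For a further reaction of the class: its electronic barrier less 3.0 kcal/mol, margin 0.6 kcal/mol: enough in at least four of five counted reactions. Here: 58.1 kcal/mol less 3.0 kcal/mol leaves 55.1 kcal/mol, against 55.5 kcal/mol computed: 0.4 kcal/mol apart, inside the margin.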